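`[CH:8]#[N+:3][CH2-:5].C[Se][CH:4]=[CH2:2]>>C[Se][C@H:4]1[CH2:5][N:3]=[CH:8][CH2:2]1`

`[CH:8]#[N+:3][CH2-:5].N#CC[CH:4]=[CH2:2]>>N#CC[C@@H:4]1[CH2:5][N:3]=[CH:8][CH2:2]1`

Each of the two reactions drawn here, read from left to right, is a 1,3-dipolar cycloaddition of a nitrile ylide to an alkene.

One group separates the two reactions: the substituent on C4 of the alkene, which is methylseleno in the methylseleno member and cyanomethyl in the cyanomethyl member. In the methylseleno member, selenium is bonded directly to C4 and carries a methyl group; in the cyanomethyl member, a methylene carbon is bonded to C4 and carries a cyano group. The nitrile ylide is the partner in both members: C8 bears one hydrogen and is triple-bonded to the positively charged N3, which is bonded to the negatively charged methylene carbon C5. The alkene has a terminal methylene carbon, C2, double-bonded to C4. Two bonds form, C8-C2 and C5-C4, and C2-C4 drops to a single bond. The changed group therefore stands on an atom that gains a bond. Each product is a neutral ring of five atoms, C2, C4, C5, N3 and C8, with a carbon-nitrogen double bond joining C8 and N3.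

The numbers compared are barriers at B3LYP-D3(BJ)/def2-SVP in the gas phase; either member's barrier starts from the separated molecules; both kinds of energy rest on the geometries computed at B3LYP-D3(BJ)/def2-SVP, and the harmonic frequencies are computed there too; two barriers that lie 1.0 kcal/mol or less apart count as too close to call; a zero-point-corrected energy holds the electronic energy and the zero-point energy of the harmonic vibrations. In electronic energy the calculation gives 4.3 kcal/mol for the methylseleno member and 3.2 kcal/mol for the cyanomethyl member; the cyanomethyl member's is the lower by 1.1 kcal/mol. The barriers in the zero-point-corrected energy are 5.6 kcal/mol for the methylseleno member and 4.7 kcal/mol for the cyanomethyl member: 0.9 kcal/mol apart, and so too close to call. From electronic energy to the zero-point-corrected energy the methylseleno member's barrier moves by +1.3 kcal/mol and the cyanomethyl member's by +1.5 kcal/mol; with its sign, as the cyanomethyl member's barrier less the methylseleno member's, the gap reads -1.1 kcal/mol and then -0.9 kcal/mol: a move of 0.2 kcal/mol. Over 84 counted pairs, made of 96 reactions of this class, barriers move by 1.3 kcal/mol in the median, gaps by 0.1 kcal/mol, each taken without its sign; in eight of ten pairs the gap moves by 0.3 kcal/mol at most; of the 57 pairs with a called gap in electronic energy the order is the same in the zero-point-corrected energy for 56, the other way round for none and too close to call for 1; this pair is one of those counted. Where a further pair of the class comes in, the gap in the zero-point-corrected energy is usually found within 0.3 kcal/mol of the gap in electronic energy; a barrier by itself moves by 1.3 kcal/mol in the median, at least twice as far as a gap (0.1 kcal/mol); these numbers leave aside how near the harmonic treatment comes to the truth. For this pair the gap's move is 0.2 kcal/mol: within the 0.3 kcal/mol that covers eight cases of ten; the order of the two is called in electronic energy and too close to call in the zero-point-corrected energy.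

How often such an estimate holds was counted on some computed cases of the class; for further cases it may hold less often.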